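You begin with the bonds that have to be made and broken, and for those you need the labelled atoms in front of you: `CC(C)(C)[C:4]#[N+:5][CH-:1]/[C:3](C)=[N:6]/C>>CC(C)(C)[c:4]1[n:6](C)[c:3](C)[cH:1][n:5]1`. The step drawn here, read from left to right, is a ring closure of a C-imidoyl nitrile ylide to an imidazole.

What has to be made? One new bond, C4-N6. What has to be broken? Nothing outright: every other labelled pair that changes remains bonded and alters its bond order. There are three such pairs, C4-N5, C1-C3 and C3-N6.

Now read the reactant along its open chain. C4 bears a tert-butyl group and is joined by a triple bond to N5, which carries the formal positive charge. N5 is bonded to C1, a carbon with one hydrogen and the formal negative charge. C1 is joined by a single bond to C3, and C3 bears a methyl group and a double bond to N6. N6 bears the second methyl group. The molecule as a whole is neutral, with its two formal charges on neighbouring atoms.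

Which atoms stand at the ends of the reacting stretch? C4 at one end and N6 at the other, with N5, C1 and C3 between them. Count them: five atoms, so the new bond closes a five-membered ring.

What does the product look like? Write its ring with alternating bonds. C3-N6 drops to a single bond, C1-C3 rises to a double bond, and C4-N5 is a double bond in place of the triple bond. N6 now bears three single bonds, one of them to its methyl group, and the two formal charges are gone.

Counted from the reactant at its lowest located minimum; in this class one molecule passes through the saddle point; all at B3LYP-D3(BJ)/def2-SVP, geometries and harmonic frequencies too, as an ideal gas at 298.15 K and 1 atm. The Gibbs free energy of activation is the electronic barrier plus the changes in zero-point energy and thermal enthalpy, plus the entropy term, which is minus the temperature times the change in entropy. A correction of +1.0 kcal/mol leads from 1.1 kcal/mol in electronic energy to 2.1 kcal/mol in free energy. By itself the entropy term is +1.6 kcal/mol: on one molecule's way to the saddle point, translation and nearly all rotation stay as they were. 43 reactions of the class are counted: their median correction is +0.7 kcal/mol, and four of five run from +0.2 kcal/mol to +1.1 kcal/mol; here it lies inside that range. A margin of 0.5 kcal/mol around the electronic barrier plus 0.7 kcal/mol took in at least four in five of these reactions: keep it for a further reaction. Here: 1.1 kcal/mol plus 0.7 kcal/mol makes 1.8 kcal/mol, against 2.1 kcal/mol computed: 0.3 kcal/mol apart, inside the margin.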